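The bonds that have to be made and broken stand in `C[C@H:7]([C:8]#[CH:5])[OH:9]>>C[CH:7]=[C:8]=[CH:5][OH:9]`. O9-C5 forms. C7-O9 breaks. A carbon-oxygen bond forms, a carbon-oxygen bond breaks, a carbon-carbon single bond becomes a double bond and a carbon-carbon triple bond becomes a double bond: this step and the other members of its class, steps that start from one molecule, taken from two public data sets and computed anew, share this pattern of bonds. Membership goes by the changing bonds and by which of them share an atom, not by what else the molecule bears; the largest member has 8 non-hydrogen atoms. The reactant, `[CH:5]#[C:8][C@@H:7](C)[OH:9]`, is a secondary propargylic alcohol with a terminal alkyne on the carbon that bears the hydroxyl group. C7 is its stereocentre and carries four different substituents: a methyl group, one hydrogen, the hydroxyl oxygen O9 and the alkyne carbon C8. C5 is the terminal alkyne carbon and bears one hydrogen, and O9 bears one hydrogen as well. The hydroxyl group passes from C7 to C5, from one end of the chain of C7, C8 and C5 to the other. At the saddle point the reacting atoms C5, C8, C7 and O9 form a ring of four atoms. C8-C5 drops from a triple to a double bond, and C7-C8 rises to a double bond. The product, `C[CH:7]=[C:8]=[CH:5][OH:9]`, is an allene with a hydroxyl substituent, in which C8 is double-bonded to both C7 and C5. C7 now bears the methyl group and one hydrogen, C5 the hydroxyl group and one hydrogen, and no stereocentre is drawn. Geometries from B3LYP-D3(BJ)/def2-SVP; on them electronic energies in the gas phase, barriers from the minimum at the reactant end of the path. The barrier of this step: 71.2 kcal/mol at M06-2X/def2-TZVP; 66.1 kcal/mol at ωB97M-V/def2-TZVP; the move, -5.1 kcal/mol. That move has a median of -5.3 kcal/mol in its class (34 steps computed alike) and runs from -6.0 kcal/mol to -4.7 kcal/mol in eight of ten: this step lies inside that span. The barrier at ωB97M-V/def2-TZVP of a next step computed alike is estimated by its barrier at M06-2X/def2-TZVP with the class's median added, give or take 0.7 kcal/mol: eight of ten or more of the counted steps lay inside. Left as it stands, this step's 71.2 kcal/mol at M06-2X/def2-TZVP lies 5.1 kcal/mol from its barrier at ωB97M-V/def2-TZVP; with the median added the sum reads 65.9 kcal/mol and misses by 0.2 kcal/mol: within the allowance. The 34 steps counted include this step.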